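What has to be made and broken in `O=[S:8](C1CC1)C1CC1.C[C:1](=[O:7])[O:4][OH:3]>>O=[S:8](C1CC1)(C1CC1)=[O:3].C[C:1]([OH:7])=[O:4]`? S8-O3 forms and H3-O7 forms. O3-H3 breaks, and O3-O4 breaks too. O3 starts in the peracid between O4 and H3 and ends on sulfur as its second oxygen, while H3 ends on O7, the oxygen drawn with a double bond to C1. On that carbon, O4-C1 rises to a double bond and C1-O7 drops to a single bond. Each of the two three-membered rings on S8 is drawn alike on both sides.

As drawn, from left to right, this step is an oxidation of a sulfoxide to a sulfone by a peracid.

The drawing leaves three things open. How high is the barrier, what energy separates the two sides, and how much do those two numbers depend on the level of theory? The saddle point and the minima on both sides were optimised at B3LYP-D3(BJ)/def2-SVP, and each other level is a single point on those geometries.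

Unless something else is named, an energy here is an electronic energy at B3LYP-D3(BJ)/def2-SVP in the gas phase, and a barrier is counted from the separated molecules. How high is the saddle point at the level of its own optimisation? The calculation gives a barrier in electronic energy above the separated molecules at B3LYP-D3(BJ)/def2-SVP in the gas phase that comes to 6.8 kcal/mol. For the two sides, the step comes out with a reaction energy in electronic energy between the separate, relaxed molecules of the two sides at B3LYP-D3(BJ)/def2-SVP in the gas phase that comes to -53.6 kcal/mol.

A sceptic does not stop at one level, and the basis set is the first thing to vary. What does another basis set give for this saddle point? On the same geometries, the answer is a barrier in electronic energy above the separated molecules at B3LYP-D3(BJ)/6-31G(d)//B3LYP-D3(BJ)/def2-SVP in the gas phase that comes to 4.7 kcal/mol. The two sides stand apart by a reaction energy in electronic energy between the separate, relaxed molecules of the two sides at B3LYP-D3(BJ)/6-31G(d)//B3LYP-D3(BJ)/def2-SVP in the gas phase that comes to -56.5 kcal/mol. How large is the shift in the barrier? Set against B3LYP-D3(BJ)/def2-SVP, B3LYP-D3(BJ)/6-31G(d)//B3LYP-D3(BJ)/def2-SVP lowers the barrier, counted from the separated molecules, by 2.1 kcal/mol, both in electronic energy in the gas phase.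

A third basis set raises the same questions. On those geometries it brings a barrier in electronic energy above the separated molecules at B3LYP-D3(BJ)/def2-TZVP//B3LYP-D3(BJ)/def2-SVP in the gas phase that comes to 6.6 kcal/mol. The step as a whole has a reaction energy in electronic energy between the separate, relaxed molecules of the two sides at B3LYP-D3(BJ)/def2-TZVP//B3LYP-D3(BJ)/def2-SVP in the gas phase that comes to -70.2 kcal/mol. And the shift? Set against B3LYP-D3(BJ)/def2-SVP, B3LYP-D3(BJ)/def2-TZVP//B3LYP-D3(BJ)/def2-SVP moves the barrier, counted from the separated molecules, by 0.2 kcal/mol, which counts as about the same, both in electronic energy in the gas phase.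

Two other functionals remain to be asked. What does the first of them give on these geometries? It comes with a barrier in electronic energy above the separated molecules at ωB97M-V/def2-TZVP//B3LYP-D3(BJ)/def2-SVP in the gas phase that comes to 17.5 kcal/mol. For the two sides it has a reaction energy in electronic energy between the separate, relaxed molecules of the two sides at ωB97M-V/def2-TZVP//B3LYP-D3(BJ)/def2-SVP in the gas phase that comes to -72.0 kcal/mol. What shift does that make? Set against B3LYP-D3(BJ)/def2-SVP, ωB97M-V/def2-TZVP//B3LYP-D3(BJ)/def2-SVP raises the barrier, counted from the separated molecules, by 10.7 kcal/mol, both in electronic energy in the gas phase.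

The last level gets the same three questions. Its barrier is a barrier in electronic energy above the separated molecules at ωB97X-D/def2-TZVP//B3LYP-D3(BJ)/def2-SVP in the gas phase that comes to 16.4 kcal/mol. Its figure for the step is a reaction energy in electronic energy between the separate, relaxed molecules of the two sides at ωB97X-D/def2-TZVP//B3LYP-D3(BJ)/def2-SVP in the gas phase that comes to -73.3 kcal/mol. And its shift? Set against B3LYP-D3(BJ)/def2-SVP, ωB97X-D/def2-TZVP//B3LYP-D3(BJ)/def2-SVP raises the barrier, counted from the separated molecules, by 9.6 kcal/mol, both in electronic energy in the gas phase.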